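Which bonds change in this step, and what is each molecule on the two sides?

The reacting atoms lie in a two-carbon chain on a benzene ring, with an acetyl group para to that chain: `CC(=O)c1ccc([CH2:4][CH2:6][O:3][CH:1]=[O:2])cc1>>CC(=O)c1ccc([CH:4]=[CH2:6])cc1.[O:3]=[CH:1][OH:2]`.

The step drawn here, read from left to right, is an ester pyrolysis (syn elimination of an acid from a carboxylic or carbonic ester).

On the left stands one molecule, `CC(=O)c1ccc([CH2:4][CH2:6][O:3][CH:1]=[O:2])cc1`, a formate ester. C4 is the methylene carbon bonded to the ring, and it carries H4. C6 is the methylene carbon bonded to O3. O3 links C6 to the formyl carbon C1, which bears one hydrogen and the carbonyl oxygen O2. On the right stand two molecules: `C=Cc1ccc(C(C)=O)cc1`, a styrene with an acetyl group para to the vinyl group, and `O=CO`, formic acid.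

H4 passes from C4 to O2: the H4-O2 bond is new, and H4-C4 breaks. C6-O3 breaks as well, and O3 leaves the chain with C1. C4-C6 rises to a double bond, which is the vinyl group of the product. O3-C1 rises to a double bond, and C1-O2 drops to a single bond, with O2 as the hydroxyl oxygen of the acid. At the transition state, H4, C4, C6, O3, C1 and O2 form a ring of six atoms.

Both levels are run on one set of geometries, from B3LYP-D3(BJ)/def2-SVP; by reaction energy is meant the difference between the separate, relaxed molecules of the two sides; all energies are electronic energies in the gas phase.

The reaction energy of this step is 17.4 kcal/mol at B3LYP-D3(BJ)/def2-SVP, 12.7 kcal/mol at B3LYP-D3(BJ)/def2-TZVP; that is a shift of -4.7 kcal/mol.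

In this class, with 220 steps counted, the shift has its median at -5.3 kcal/mol; -6.3 kcal/mol to -4.7 kcal/mol holds eight of ten; this step is among those counted and lies at the upper end of that span.

Given a further step of the class, the reaction energy at B3LYP-D3(BJ)/def2-TZVP is estimated as the one at B3LYP-D3(BJ)/def2-SVP less 5.3 kcal/mol, usually to within 1.0 kcal/mol, as far as that span reaches from the median; the margin is on the shift between the two levels alone, not on how accurate either level is.

This step by the rule: 17.4 kcal/mol less 5.3 kcal/mol comes to 12.1 kcal/mol; the value computed at B3LYP-D3(BJ)/def2-TZVP is 12.7 kcal/mol; the difference, 0.6 kcal/mol, is inside the margin.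

How often such an estimate holds was counted on some computed cases of the class; for further cases it may hold less often.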